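`C[C:1](=[CH2:9])[C:4](F)=[CH2:3].CC/[CH:6]=[N:5]/C`

Question: how high is the barrier of this step at the level on which its structures were optimised, and what does each further level give on those same structures?

On the one reactant, C4 carries a fluorine and is bonded to the methylene end C3, while C1 carries a methyl group and is bonded to the methylene end C9. On the other reactant, C6 carries an ethyl group and a hydrogen, and N5 carries a methyl group. The reaction as drawn is `C[C:1](=[CH2:9])[C:4](F)=[CH2:3].CC/[CH:6]=[N:5]/C>>CC[C@H:6]1[CH2:3][C:4](F)=[C:1](C)[CH2:9][N:5]1C`.

As drawn, from left to right, this step is a hetero-Diels-Alder reaction of a diene with a heterodienophile.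

Two bonds form: C3-C6 and C9-N5. A six-membered ring closes in the product. In the drawn structures C4-C1 rises to a double bond, while C3-C4, C1-C9 and C6-N5 each drop to a single bond.

The saddle point and the minima on both sides were optimised at B3LYP-D3(BJ)/def2-SVP in the gas phase, and every other level here is a single point on those geometries. At the saddle point the reacting atoms form a ring of six atoms, and the transition state is exo. What barrier and reaction energy belong to the level of the geometry? Unless the sentence names something else, read every energy as electronic energy at B3LYP-D3(BJ)/def2-SVP in the gas phase and every barrier as measured from the separated molecules.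

The calculation finds a 19.0 kcal/mol barrier in electronic energy above the separated molecules at B3LYP-D3(BJ)/def2-SVP in the gas phase. For the whole step, the optimised minima give a reaction energy that comes to -33.5 kcal/mol in electronic energy between the separate, relaxed molecules of the two sides at B3LYP-D3(BJ)/def2-SVP in the gas phase.

What happens to these numbers when the basis set changes? The next level is B3LYP-D3(BJ)/6-31G(d). This single point yields an 18.9 kcal/mol barrier in electronic energy above the separated molecules at B3LYP-D3(BJ)/6-31G(d)//B3LYP-D3(BJ)/def2-SVP in the gas phase. The same structures also give a reaction energy that comes to -32.3 kcal/mol in electronic energy between the separate, relaxed molecules of the two sides at B3LYP-D3(BJ)/6-31G(d)//B3LYP-D3(BJ)/def2-SVP in the gas phase. From B3LYP-D3(BJ)/def2-SVP to B3LYP-D3(BJ)/6-31G(d)//B3LYP-D3(BJ)/def2-SVP the barrier, counted from the separated molecules, moves by 0.1 kcal/mol: the two values count as about the same; both barriers are in electronic energy in the gas phase.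

What does the level without the dispersion term give on that basis set? The level in question is B3LYP/6-31G(d), and its single point yields a 28.7 kcal/mol barrier in electronic energy above the separated molecules at B3LYP/6-31G(d)//B3LYP-D3(BJ)/def2-SVP in the gas phase. For the whole step it gives a reaction energy that comes to -23.0 kcal/mol in electronic energy between the separate, relaxed molecules of the two sides at B3LYP/6-31G(d)//B3LYP-D3(BJ)/def2-SVP in the gas phase. From B3LYP-D3(BJ)/def2-SVP to B3LYP/6-31G(d)//B3LYP-D3(BJ)/def2-SVP the barrier, counted from the separated molecules, rises by 9.7 kcal/mol; both barriers are in electronic energy in the gas phase.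

And with another functional on that basis set? M06-2X/6-31G(d) is the level to read here, and it gives a 20.9 kcal/mol barrier in electronic energy above the separated molecules at M06-2X/6-31G(d)//B3LYP-D3(BJ)/def2-SVP in the gas phase. The two sides of the step stand apart by a reaction energy that comes to -38.0 kcal/mol in electronic energy between the separate, relaxed molecules of the two sides at M06-2X/6-31G(d)//B3LYP-D3(BJ)/def2-SVP in the gas phase. From B3LYP-D3(BJ)/def2-SVP to M06-2X/6-31G(d)//B3LYP-D3(BJ)/def2-SVP the barrier, counted from the separated molecules, rises by 1.9 kcal/mol; both barriers are in electronic energy in the gas phase.

What remains is a further functional on the basis set of the geometry's own level. This is PBE0-D3(BJ)/def2-SVP, which yields a 17.1 kcal/mol barrier in electronic energy above the separated molecules at PBE0-D3(BJ)/def2-SVP//B3LYP-D3(BJ)/def2-SVP in the gas phase. Its single points on the minima give a reaction energy that comes to -43.2 kcal/mol in electronic energy between the separate, relaxed molecules of the two sides at PBE0-D3(BJ)/def2-SVP//B3LYP-D3(BJ)/def2-SVP in the gas phase. From B3LYP-D3(BJ)/def2-SVP to PBE0-D3(BJ)/def2-SVP//B3LYP-D3(BJ)/def2-SVP the barrier, counted from the separated molecules, falls by 1.9 kcal/mol; both barriers are in electronic energy in the gas phase.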